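Let's start at the board and look at the reaction as drawn: `C/[CH:8]=[CH:7]/[CH:6]=[CH:9]/Cl.FC(F)[CH:2]=[O:4]>>C[C@H:8]1[CH:7]=[CH:6][C@@H:9](Cl)[O:4][C@H:2]1C(F)F`. What sits on the reacting atoms? C8, at one end of the four-carbon chain, carries a methyl group. C9, at the other end, carries a chlorine. C2 is the carbonyl carbon of the aldehyde; it carries a difluoromethyl group and is double-bonded to O4. Which bonds must form? You need two new ones, C8-C2 and C9-O4, and they close a six-membered ring in the product. Read the drawing again and you also see that C7-C6 rises to a double bond, while C8-C7, C6-C9 and C2-O4 each drop to a single bond.

As drawn, from left to right, this step is a hetero-Diels-Alder reaction of a diene with a heterodienophile.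

So what would you expect from the structures alone? The forecaster reasoned that the difluoromethyl group on C2 would lower the empty orbital of the carbonyl. It expected the aldehyde to be a far better dienophile than a plain aldehyde. It thought the substituted ends of the diene and the poor overlap at the carbonyl oxygen would push the barrier up a little. For the reaction energy, the forecaster reasoned that three pi bonds would give way to a new carbon-carbon bond, a new carbon-oxygen bond and a ring double bond. It expected a smaller release of energy than in the all-carbon case, because the carbonyl pi bond should be strong and the ring oxygen should bring no great gain.

How high is the barrier, then? The setting, unless another is named: electronic energy, ωB97M-V/def2-TZVP//B3LYP-D3(BJ)/def2-SVP, the gas phase, with a barrier measured from the separated molecules. The calculation gives a barrier that comes to 19.5 kcal/mol in electronic energy above the separated molecules at ωB97M-V/def2-TZVP//B3LYP-D3(BJ)/def2-SVP in the gas phase. The blind forecast of 24.0 kcal/mol for the barrier in electronic energy above the separated molecules at ωB97M-V/def2-TZVP//B3LYP-D3(BJ)/def2-SVP in the gas phase proved 4.5 kcal/mol too high.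

Where do you start counting? Two partners offer you two zeros: the separated molecules, or the complex that they form. Start from the complex and you have a barrier that comes to 19.8 kcal/mol in electronic energy above the complex of the two partners at ωB97M-V/def2-TZVP//B3LYP-D3(BJ)/def2-SVP in the gas phase. How far apart do the two zeros lie on the level of the geometries? Counted from the complex of the two partners the barrier in electronic energy at B3LYP-D3(BJ)/def2-SVP in the gas phase is 3.2 kcal/mol higher than counted from the separated molecules. One caution: in a basis of this size each partner borrows the other's basis functions once the two are close, which lowers the complex and the transition state by a few kcal/mol against the separated molecules (basis-set superposition).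

Now keep the structures and change only the level. Level after level on the same structures (the saddle point and the minima on both sides, from B3LYP-D3(BJ)/def2-SVP), the barrier in electronic energy above the separated molecules in the gas phase reads 13.2 kcal/mol at B3LYP-D3(BJ)/def2-SVP, 21.8 kcal/mol at B3LYP/6-31G(d), 13.3 kcal/mol at B3LYP-D3(BJ)/6-31G(d), 21.7 kcal/mol at ωB97X-D/def2-TZVP and 19.5 kcal/mol at ωB97M-V/def2-TZVP. What does each level do against the level of the geometries? First, set against B3LYP-D3(BJ)/def2-SVP, B3LYP/6-31G(d)//B3LYP-D3(BJ)/def2-SVP raises the barrier, counted from the separated molecules, by 8.6 kcal/mol; both barriers are in electronic energy in the gas phase. Next, set against B3LYP-D3(BJ)/def2-SVP, B3LYP-D3(BJ)/6-31G(d)//B3LYP-D3(BJ)/def2-SVP moves the barrier, counted from the separated molecules, by 0.1 kcal/mol: the two values count as about the same; both barriers are in electronic energy in the gas phase. Finally, set against B3LYP-D3(BJ)/def2-SVP, ωB97X-D/def2-TZVP//B3LYP-D3(BJ)/def2-SVP raises the barrier, counted from the separated molecules, by 8.5 kcal/mol; both barriers are in electronic energy in the gas phase.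

Where does the step lead? The path has a -31.9 kcal/mol reaction energy in electronic energy between the minima at the two ends of the path at ωB97M-V/def2-TZVP//B3LYP-D3(BJ)/def2-SVP in the gas phase. The same path carries a -30.7 kcal/mol reaction energy in electronic energy between the minima at the two ends of the path at B3LYP-D3(BJ)/def2-SVP in the gas phase. The step has a -32.3 kcal/mol reaction energy in electronic energy between the separate, relaxed molecules of the two sides at ωB97M-V/def2-TZVP//B3LYP-D3(BJ)/def2-SVP in the gas phase. The blind forecast of -18.0 kcal/mol for the reaction energy in electronic energy between the separate, relaxed molecules of the two sides at ωB97M-V/def2-TZVP//B3LYP-D3(BJ)/def2-SVP in the gas phase proved 14.3 kcal/mol too high.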